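A: In the five-membered ring of `O=[c:4]1[o:3][c:1](-c2ccc(Br)cc2)[n:2][s:5]1`, C1 carries the bromophenyl group and is bonded to O3 and N2. C4 carries the exocyclic carbonyl oxygen and is bonded to O3 and S5, and S5 closes the ring to N2.

B: And the reaction as drawn?

A: It reads `O=[c:4]1[o:3][c:1](-c2ccc(Br)cc2)[n:2][s:5]1>>O=[C:4]=[O:3].Brc1ccc([C:1]#[N+:2][S-:5])cc1`. As drawn, from left to right, this step is a loss of carbon dioxide from a 1,3,4-oxathiazol-2-one to a nitrile sulfide.

B: Which bonds go?

A: C1-O3 breaks and S5-C4 breaks, and no new bond forms as drawn. C4 and O3 stay joined in the carbon dioxide, while C1, N2 and S5 stay joined in the other fragment.

B: What could be expected from those structures alone?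

A: The forecaster reasoned that the nitrile sulfide would be a poor leaving fragment, and that this would fix the barrier. The forecaster reasoned that S5-C4 would be the weaker bond, with sulfur able to take up the negative end of the dipole. It reasoned that C1-O3 would resist longer, since the oxygen lone pair would be delocalised toward C1 and N2. The forecaster expected S5-C4 to lengthen first and C1-O3 to follow. The forecaster pictured one transition state and no intermediate. The forecaster expected the transition state to sit midway between reactant and products, since both bonds would have to give way before the carbon dioxide could linearise.

B: Then let us walk the path. What are the terms?

A: Unless something else is named, an energy here is an electronic energy at B3LYP-D3(BJ)/def2-SVP in the gas phase, and a barrier is counted from the minimum at the reactant end of the path. Bond orders are Wiberg bond orders in the IAO basis and charges are IAO charges.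

B: What do C1-O3 and S5-C4 look like in the middle of the stretch?

A: 50% into the stretch of the path in which the bonds change, the electronic energy at B3LYP-D3(BJ)/def2-SVP in the gas phase stands at 34.3 kcal/mol above the minimum at the reactant end of the path; C1-O3 is 2.06 Å long (bond order 0.26), S5-C4 is 2.22 Å long (0.50).

B: Where does the transition state lie?

A: The transition state lies at 49% of the stretch of the path in which the bonds change. The blind forecast that the transition state would be central does not hold: the two breaking bonds have made 62% of their change in bond order at the transition state, on average: by that measure (under 40% early, over 60% late) it is late; where it lies on the way, in per cent of the stretch, is another measure.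

B: Do the two bonds change together or one after the other?

A: C1-O3 reaches half of its change at 33% of the stretch of the path in which the bonds change, and S5-C4 reaches half of its change at 48% of that stretch. At the transition state, S5-C4 is less advanced than C1-O3. On the sequence, the blind forecast that S5-C4 would change before C1-O3 along the path does not hold: along the path S5-C4 lags behind C1-O3.

B: How many stages does the path have?

A: The forecast that the path would run in one stage holds: the path has a single stage.

B: How high is the barrier?

A: The calculation gives a barrier of 42.1 kcal/mol in electronic energy above the minimum at the reactant end of the path at ωB97M-V/def2-TZVP//B3LYP-D3(BJ)/def2-SVP in the gas phase. The path itself has a barrier of 34.3 kcal/mol in electronic energy above the minimum at the reactant end of the path at B3LYP-D3(BJ)/def2-SVP in the gas phase. The blind forecast of 32.0 kcal/mol for the barrier in electronic energy above the minimum at the reactant end of the path at B3LYP-D3(BJ)/def2-SVP in the gas phase was 2.3 kcal/mol too low.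

B: And C1-O3 and S5-C4 at the close of the stretch?

A: 100% into the stretch of the path in which the bonds change, the electronic energy at B3LYP-D3(BJ)/def2-SVP in the gas phase stands at 19.3 kcal/mol above the minimum at the reactant end of the path; C1-O3 is 2.49 Å long (bond order 0.02), S5-C4 is 2.73 Å long (0.10). The point at 100% of that stretch is not the path's end: its energy stands 10.6 kcal/mol above the minimum at the product end of the path. The step has a reaction energy in electronic energy between the minima at the two ends of the path at B3LYP-D3(BJ)/def2-SVP in the gas phase that comes to 8.7 kcal/mol. This step's reaction energy is better taken from ωB97M-V/def2-TZVP, which on the same geometries gives +17.8 kcal/mol.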